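`CC(C)(C)[S@:7](=O)[O:4][CH2:2][C:8](C=O)=[CH2:1]`

Five reacting atoms, S7, O4, C2, C8 and C1, make up the ring of the transition state in the step `CC(C)(C)[S@:7](=O)[O:4][CH2:2][C:8](C=O)=[CH2:1]>>CC(C)(C)[S:7](=O)([CH2:1][C:8](C=O)=[CH2:2])=[O:4]`. On the left, S7 bears the tert-butyl group and a terminal oxygen and is tied through O4 to C2. C2 stands on C8, which carries the aldehyde group and the double bond to C1. On the right, C1 is bound to S7, O4 is one of two oxygens on sulfur, and the carbon-carbon double bond runs from C8 to C2. C1-S7 forms and C2-O4 breaks. In the drawing, C8-C2 rises to a double bond, C1-C8 drops to a single bond and O4-S7 rises to a double bond. As drawn, from left to right, this step is a [2,3] rearrangement of an allyl sulfinate to an allyl sulfone.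

How high does this one saddle point stand above the reactant? What does that figure become from one kind of energy to the next, and from one level to another on the same structures? Energies are given in electronic energy at ωB97M-V/def2-TZVP//B3LYP-D3(BJ)/def2-SVP in the gas phase and a barrier is counted from the reactant at its lowest located minimum, unless something else is named. In the calculation, the climb to the saddle point comes out as a barrier of 35.3 kcal/mol in electronic energy above the reactant at its lowest located minimum at ωB97M-V/def2-TZVP//B3LYP-D3(BJ)/def2-SVP in the gas phase.

The next kind of energy carries the zero-point term, and the step then has a barrier of 34.1 kcal/mol in electronic energy with zero-point energy above the reactant at its lowest located minimum at ωB97M-V/def2-TZVP//B3LYP-D3(BJ)/def2-SVP in the gas phase. The barrier, counted from the reactant at its lowest located minimum, falls by 1.2 kcal/mol when electronic energy with zero-point energy takes the place of electronic energy at B3LYP-D3(BJ)/def2-SVP in the gas phase. Enthalpy comes next, with a barrier of 33.8 kcal/mol in enthalpy above the reactant at its lowest located minimum at ωB97M-V/def2-TZVP//B3LYP-D3(BJ)/def2-SVP in the gas phase. The barrier, counted from the reactant at its lowest located minimum, falls by 1.5 kcal/mol when enthalpy takes the place of electronic energy at B3LYP-D3(BJ)/def2-SVP in the gas phase. The free energy of the saddle point then stands as a barrier of 35.3 kcal/mol in free energy (harmonic, 1 atm) above the reactant at its lowest located minimum at ωB97M-V/def2-TZVP//B3LYP-D3(BJ)/def2-SVP in the gas phase.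

The treatment of low modes after Grimme places each vibration's entropy between that of a harmonic oscillator and that of a free rotor, closer to the rotor the softer the vibration, while zero-point energy and enthalpy stay harmonic. With this treatment, the step has a barrier of 34.8 kcal/mol in free energy (low modes after Grimme, 1 atm) above the reactant at its lowest located minimum at ωB97M-V/def2-TZVP//B3LYP-D3(BJ)/def2-SVP in the gas phase. What of the standard state? The harmonic treatment there yields a barrier of 35.3 kcal/mol in free energy (harmonic, 1 M) above the reactant at its lowest located minimum at ωB97M-V/def2-TZVP//B3LYP-D3(BJ)/def2-SVP in the gas phase. The treatment of low modes there yields a barrier of 34.8 kcal/mol in free energy (low modes after Grimme, 1 M) above the reactant at its lowest located minimum at ωB97M-V/def2-TZVP//B3LYP-D3(BJ)/def2-SVP in the gas phase.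

What do other levels make of the same geometries? One set of structures, the saddle point and the minima on both sides as optimised at B3LYP-D3(BJ)/def2-SVP, gives a barrier in electronic energy above the reactant at its lowest located minimum in the gas phase of 35.4 kcal/mol at B3LYP-D3(BJ)/def2-SVP, 35.1 kcal/mol at B3LYP/6-31G(d), 38.0 kcal/mol at ωB97X-D/6-311+G(d,p), 34.2 kcal/mol at ωB97X-D/def2-TZVP and 35.3 kcal/mol at ωB97M-V/def2-TZVP. Each of these can be held against the level of the geometries. In the first comparison, in electronic energy in the gas phase, the change from B3LYP-D3(BJ)/def2-SVP to B3LYP/6-31G(d)//B3LYP-D3(BJ)/def2-SVP moves the barrier, counted from the reactant at its lowest located minimum, by 0.3 kcal/mol: the two values count as about the same. In the second, in electronic energy in the gas phase, the change from B3LYP-D3(BJ)/def2-SVP to ωB97X-D/6-311+G(d,p)//B3LYP-D3(BJ)/def2-SVP raises the barrier, counted from the reactant at its lowest located minimum, by 2.6 kcal/mol. In the third, in electronic energy in the gas phase, the change from B3LYP-D3(BJ)/def2-SVP to ωB97X-D/def2-TZVP//B3LYP-D3(BJ)/def2-SVP lowers the barrier, counted from the reactant at its lowest located minimum, by 1.2 kcal/mol.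

Where does the step lead? The path shows a reaction energy of -0.5 kcal/mol in electronic energy between the minima at the two ends of the path at B3LYP-D3(BJ)/def2-SVP in the gas phase. The step has a reaction energy of -14.5 kcal/mol in electronic energy between the minima at the two ends of the path at ωB97M-V/def2-TZVP//B3LYP-D3(BJ)/def2-SVP in the gas phase.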